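Start with what hangs on the ring of this ketone, which can be read straight off the drawing: `COC(=O)[C:6]1=[C:5](c2ccc(Cl)cc2)[CH2:1][C:7](=[O:9])[CH2:3]1>>COC(=O)[C:6]([C:5](c1ccc(Cl)cc1)=[CH2:1])=[CH2:3].[C-:7]#[O+:9]`. The ring has five carbons and one carbon-carbon double bond, and each end of that double bond carries a substituent. C6 bears the ester group, a methoxycarbonyl unit joined through its carbonyl carbon. C5 bears a benzene ring with a chlorine para to the point of attachment. Next to these two sit the ring's two methylene carbons, C1 on C5 and C3 on C6, each with two hydrogens. Both methylenes are bonded to C7, the ketone carbon, which carries O9 and no substituent of its own. The two ring bonds at C7 are the ones that go: C1-C7 breaks and C3-C7 breaks, in the same step, and C7 leaves with O9 as a molecule of carbon monoxide, the C7-O9 double bond of the ketone being drawn as a triple bond there. At the remaining four carbons the bonding shifts: C1-C5 rises to a double bond, C6-C3 rises to a double bond, and C5-C6 drops to a single bond. What is new in the organic product is an open chain with two double bonds, ending in the methylene carbons C1 and C3.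

This reaction's class has a card (the numbers of one class's reactions, counted together), which rests on 32 reactions of our own computing; each is, as drawn, a cheletropic loss of carbon monoxide from a cyclic ketone to a diene; these reactions all start from a 3-cyclopentenone with a chloro, methoxycarbonyl, methyl, phenyl or trifluoromethyl group on one double-bond carbon and an aryl or hetaryl group on the other. Among the card's reactions the group on the other double-bond carbon changes. Electronic energies throughout, at ωB97M-V/def2-TZVP//B3LYP-D3(BJ)/def2-SVP in the gas phase; barriers are measured from the minimum at the reactant end of the path. From 55.0 kcal/mol to 58.1 kcal/mol run the middle eight tenths of the card's barriers; the median of all is 57.3 kcal/mol. The card checks itself: one member is left out and estimated by the median of the rest, and so each in turn; the mean miss is 0.9 kcal/mol, and 81% of the members are met within two kcal/mol. For this reaction, left out of the count, the card says 57.3 kcal/mol. Calculated, this reaction's barrier is 54.9 kcal/mol. This barrier lies at the lower edge of the span in which eight of ten of the card's barriers lie, within 0.1 kcal/mol of that end. The estimate stands 2.4 kcal/mol too high, which is larger than the 0.9 kcal/mol that the card errs by on the mean. The card tells the two breaking bonds by their length: in each of its reactions the shorter one and the longer one; at the saddle point, eight of ten of the card's reactions show the shorter breaking bond (C3-C7 here) at 2.07 Å to 2.12 Å; estimate 2.08 Å, calculation 2.09 Å; eight of ten of the card's reactions show the longer breaking bond (C1-C7 here) at 2.13 Å to 2.19 Å; estimate 2.16 Å, calculation 2.18 Å.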